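Which bonds change when this allylic thiocyanate rearranges, and what does each reacting atom bear at the end?

Let us start from the groups on the reacting atoms, as the drawing gives them: `COc1ccc([C@H:7]([CH:8]=[CH2:9])[S:5][C:6]#[N:1])cc1>>COc1ccc(/[CH:7]=[CH:8]/[CH2:9][N:1]=[C:6]=[S:5])cc1`.

The step drawn here, read from left to right, is a [3,3]-sigmatropic rearrangement of an allylic cyanate or thiocyanate to an isocyanate or isothiocyanate.

Take the left-hand molecule atom by atom. C7 is a stereocentre, and it bears one hydrogen, a para-methoxyphenyl ring, the vinyl carbon C8 and the sulfur S5. Next to it, C8 bears one hydrogen and is doubly bonded to C9, a terminal methylene carbon with two hydrogens. S5 has two neighbours, C7 and C6. C6 is the carbon of the cyano group, triply bonded to N1. The aryl ring and its methoxy group carry no labels on the reacting atoms, and they appear unchanged on both sides of the arrow.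

The six labelled atoms form one chain, in the order N1, C6, S5, C7, C8, C9, with N1 and C9 at its ends. N1-C9 forms, which joins the nitrogen to the methylene end, and S5-C7 breaks. Four further bonds change their order as drawn: C6-S5 rises to a double bond, N1-C6 drops to a double bond, C7-C8 rises to a double bond, and C8-C9 drops to a single bond. At the saddle point the six reacting atoms form a ring of six atoms.

What is new on the right is the isothiocyanate group on the methylene carbon C9, with S5 as its terminal atom, and the alkene between C7 and C8, drawn trans. C7, a stereocentre on the left, is an alkene carbon on the right, bearing its hydrogen and the aryl ring.

B3LYP-D3(BJ)/def2-SVP, gas phase, for energies, geometries and harmonic frequencies alike; in this class one molecule passes through the saddle point, and both barriers count from the reactant at its lowest located minimum. The energy that vibrations keep at absolute zero, the zero-point energy, differs between starting point and saddle point: that difference is added. The barrier goes from 11.0 kcal/mol in electronic energy to 10.9 kcal/mol with zero-point energy: by -0.1 kcal/mol. In the 168 reactions counted for this class the median correction is -0.9 kcal/mol, four in five from -1.4 kcal/mol to -0.6 kcal/mol. For a further reaction of the class: its electronic barrier less 0.9 kcal/mol, margin 0.5 kcal/mol: enough in at least four of five counted reactions. 11.0 kcal/mol less 0.9 kcal/mol leaves 10.1 kcal/mol; computed: 10.9 kcal/mol; the gap, 0.8 kcal/mol, lies outside the margin. B3LYP-D3(BJ)/def2-SVP puts this step's electronic barrier too low: on the same geometries ωB97M-V/def2-TZVP gives 21.9 kcal/mol.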